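Start with the drawing, before any energy. Here is the first partner, `C/[N+:5]([CH2-:2])=[CH:4]/c1ccccc1`. Its end C2 is a bare methylene, its other end C4 carries a phenyl ring and a hydrogen, and N5 between them carries a methyl group. Formally, C2 bears the negative charge and N5 the positive one, with a double bond from N5 to C4. Now the second partner, `FC(F)[C:3]#[CH:9]`. What sits on its two carbons? C3 carries a difluoromethyl group, C9 a hydrogen, and a triple bond joins them.

Can you see the fork? Each end of the first partner can meet either carbon of the second, and the two orientations give two paths. On one, substituted carbon at substituted carbon, the phenyl-bearing C4 joins C3 and the methylene C2 joins C9: `C/[N+:5]([CH2-:2])=[CH:4]/c1ccccc1.FC(F)[C:3]#[CH:9]>>C[N:5]1[CH2:2][CH:9]=[C:3](C(F)F)[C@@H:4]1c1ccccc1`. On the other, substituted carbon at unsubstituted carbon, C4 joins C9 and C2 joins C3: `C/[N+:5]([CH2-:2])=[CH:4]/c1ccccc1.FC(F)[C:3]#[CH:9]>>C[N:5]1[CH2:2][C:3](C(F)F)=[CH:9][C@@H:4]1c1ccccc1`. Two bonds form on each path. Each product is a five-membered ring that holds N5, and C4-N5 drops to a single bond and C3-C9 to a double bond in both. You can tell the products apart by where the difluoromethyl group stands on the ring: on the carbon next to C4, or on the carbon next to C2.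

Which orientation should have the lower barrier? The forecaster reasoned that C2 would be the more nucleophilic end, since the phenyl ring on C4 should take density out of that terminus. It reasoned that the difluoromethyl group should polarize the triple bond and leave C9 the more electrophilic end. The forecaster thought that bringing the two substituted carbons together would count against that pairing, yet it judged that the electronic match would outweigh this. The forecaster expected that the substituted carbon at substituted carbon path would have the lower barrier.

Unless something else is named, an energy here is an electronic energy at ωB97M-V/def2-TZVP on geometries from B3LYP-D3(BJ)/def2-SVP in the gas phase and a barrier is counted from the separated molecules. The blind forecast that the substituted carbon at substituted carbon path would have the lower barrier does not hold: the barrier in electronic energy above the separated molecules at ωB97M-V/def2-TZVP//B3LYP-D3(BJ)/def2-SVP in the gas phase on the substituted carbon at substituted carbon path, -3.7 kcal/mol, and that on the substituted carbon at unsubstituted carbon path, -3.2 kcal/mol, are about the same.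

How far apart do the two paths lie? The barrier in electronic energy above the separated molecules at ωB97M-V/def2-TZVP//B3LYP-D3(BJ)/def2-SVP in the gas phase of the substituted carbon at unsubstituted carbon path and that of the substituted carbon at substituted carbon path lie 0.5 kcal/mol apart, which counts as about the same. The substituted carbon at substituted carbon path and the substituted carbon at unsubstituted carbon path lie too close to name a winner.

Now look inside the transition states. In each one the reacting atoms form a ring of five atoms. Before you read any charge or bond change, take this convention: bond orders are Wiberg bond orders in the IAO basis and charges are IAO charges, at B3LYP-D3(BJ)/def2-SVP. The transition state is early in both paths. The two paths are about the same in the mean share of their change in bond order that the two forming bonds have made, the charge on C4 and the charge on C2, all at the transition state.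

Where do the paths part, then? Take the balance between the two forming bonds. The synchronicity at the transition state of the substituted carbon at unsubstituted carbon path, 0.99, is larger than that at the transition state of the substituted carbon at substituted carbon path, 0.82. At the transition state of the substituted carbon at unsubstituted carbon path, C2-C3 and C4-C9 are about equally far along.

The alkyne carbons come next, and you can read them side by side. One path has a charge of -0.11 e on C3 at the transition state of the substituted carbon at substituted carbon path and a charge of -0.20 e on C9. Its rival has a charge of -0.12 e on C3 at the transition state of the substituted carbon at unsubstituted carbon path and a charge of -0.20 e on C9.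

And what about the two products? The reaction energy in electronic energy between the separate, relaxed molecules of the two sides at ωB97M-V/def2-TZVP//B3LYP-D3(BJ)/def2-SVP in the gas phase on the substituted carbon at substituted carbon path, -92.4 kcal/mol, and that on the substituted carbon at unsubstituted carbon path, -91.7 kcal/mol, are about the same.

Finally, you can set beside all this the method behind the geometries, where the barrier in electronic energy above the separated molecules at B3LYP-D3(BJ)/def2-SVP in the gas phase on the substituted carbon at unsubstituted carbon path, -5.2 kcal/mol, is higher than that on the substituted carbon at substituted carbon path, -6.6 kcal/mol.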